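Bonds to track in `[CH:1]#[N+:6][NH-:3].C[C:7](C)=[CH2:9]>>C[C:7]1(C)[CH:1]=[N:6][NH:3][CH2:9]1`: C1-C7 and N3-C9 form, C7-C9 drops to a single bond, and C1-N6 goes from triple to double as drawn.

The step drawn here, read from left to right, is a 1,3-dipolar cycloaddition of a nitrile imine to an alkene.

Left side: `[CH:1]#[N+:6][NH-:3]`, an open chain of C1, N6 and N3, with one hydrogen on C1, one hydrogen on N3, a formal plus charge on N6 and a formal minus charge on N3. Its partner is `[CH2:9]=[C:7](C)C`, with two methyl groups on C7 and two hydrogens on the methylene end C9. Right side: one molecule, `C[C:7]1(C)[CH:1]=[N:6][NH:3][CH2:9]1`, a five-membered ring running C1, N6, N3, C9, C7 and back to C1. The ring carries no formal charges, N3 is bonded to N6, C9 and one hydrogen, and C7 is bonded to C1, C9 and the two methyl groups.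

The geometries come from B3LYP-D3(BJ)/def2-SVP and stay the same at both levels; reaction energies are differences between the separate, relaxed molecules of the two sides; the energies are electronic, in the gas phase.

For this step the calculation gives a reaction energy of -62.6 kcal/mol at M06-2X/def2-TZVP and of -65.6 kcal/mol at ωB97M-V/def2-TZVP, a shift of -3.0 kcal/mol.

Within the class, over 323 counted steps, the median shift is -3.4 kcal/mol, with eight of ten between -4.1 kcal/mol and -2.9 kcal/mol; this step is among those counted and lies inside that span.

For a further step of this class, the estimate of the reaction energy at ωB97M-V/def2-TZVP is the value at M06-2X/def2-TZVP less 3.4 kcal/mol, usually to within 0.7 kcal/mol, that span's farthest reach from its median; the margin tells how well the one level can stand in for the other in this class, not how accurate either is.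

Applied to this step, the rule turns -62.6 kcal/mol into -66.0 kcal/mol (less 3.4 kcal/mol), where ωB97M-V/def2-TZVP gives -65.6 kcal/mol; the two values lie 0.4 kcal/mol apart, inside the margin.

How often such an estimate holds was counted on some computed cases of the class; for further cases it may hold less often.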